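Student: When the diazo compound adds to the alkene, where along the path does the top of the hill lie, and how do the two new bonds come in?

Let us begin at the reactant end, with the two molecules still as drawn. One partner is `CC(=O)[CH:2]=[N+:6]=[N-:9]`. It has an acetyl group on C2, and C2 is joined to N6, which carries the formal positive charge. N6 is joined in turn to the terminal N9, which carries the formal negative charge. The other partner is `C[C:4](C)=[CH2:5]`. Here C4 bears two methyl groups and C5 is the methylene end.

Now look at the product, `CC(=O)[C@H:2]1[N:6]=[N:9][CH2:5][C:4]1(C)C`. It holds a ring of five atoms: C2, N6, N9, C5 and C4. Two bonds form to close it. C2-C4 forms between the carbon next to the acetyl group and the carbon with the two methyl groups. N9-C5 forms between the terminal nitrogen and the methylene end. Inside the ring, C2-N6 drops to a single bond and C4-C5 drops to a single bond. The formal charges on the two nitrogen atoms are gone in the product.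

That leaves three questions. How high is the hill? Where on the path is its top? And how do the two new bonds stand relative to each other along the way?

Two conventions are needed for the walk. For the energies, barriers are counted from the complex of the two partners; unless something else is named they are given in electronic energy, in the gas phase, at B3LYP-D3(BJ)/def2-SVP. For the bonds, by bond order is meant the Wiberg bond order in the IAO basis.

Start where the stretch opens and look at the two gaps that have to close, the one from C2 to C4 and the one from N9 to C5. In the calculation, at 2% of the stretch of the path in which the bonds change the electronic energy at B3LYP-D3(BJ)/def2-SVP in the gas phase is 13.0 kcal/mol above the complex of the two partners, with C2-C4 at 2.70 Å (bond order 0.05), N9-C5 at 2.51 Å (0.06).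

Next, the location of the top. According to the computed path, the transition state comes at 43% of the stretch of the path in which the bonds change. As for its character, judged by how far the bond changes have come, the transition state is early.

Now move on past the top and look at the same two gaps again, with their distances and bond orders side by side. There, at 50% of the stretch of the path in which the bonds change the electronic energy at B3LYP-D3(BJ)/def2-SVP in the gas phase is 24.2 kcal/mol above the complex of the two partners, with C2-C4 at 2.21 Å (bond order 0.43), N9-C5 at 2.06 Å (0.49).

What about the pair of bonds at the top itself? N9-C5 and C2-C4 are about equally far along at the transition state. On the overall course, the path runs in one stage.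

Finally, the height. The optimised saddle point gives a 24.8 kcal/mol barrier in electronic energy above the complex of the two partners at B3LYP-D3(BJ)/def2-SVP in the gas phase. An energy on that same geometry with the second method yields a 27.7 kcal/mol barrier in electronic energy above the complex of the two partners at ωB97M-V/def2-TZVP//B3LYP-D3(BJ)/def2-SVP in the gas phase.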